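In `[CH3:8][OH:1]` the carbon C8 carries H8 and the hydroxyl oxygen O1, which bears H1. In `[O:7]=[C:5](C(F)F)C(F)(F)F` the carbonyl carbon C5, double-bonded to O7, carries a trifluoromethyl group and a difluoromethyl group. The step is drawn as `[CH3:8][OH:1].FC(F)[C:5](C(F)(F)F)=[O:7]>>[CH2:8]=[O:1].FC(F)[C@@H:5](C(F)(F)F)[OH:7]`. The step drawn here, read from left to right, is an uncatalysed transfer of two hydrogens from an alcohol to a carbonyl group. The bond H8-C5 forms, H1-O7 forms, H8-C8 breaks and O1-H1 breaks. C8-O1 rises to a double bond and C5-O7 drops to a single bond.

The forecaster pictured both hydrogens moving through one cyclic arrangement of neutral atoms. The forecaster reasoned that the transfer of H8 should be the costly part. It reasoned that the fluorinated groups should make C5 very electrophilic. It judged that a weaker base at O7 should slightly disfavour the transfer of H1. The forecaster concluded that the fluorination should still lower the barrier against a plain ketone. The forecaster reasoned that oxidising the alcohol should be uphill. It argued that reducing the fluorinated ketone should be far more favourable than reducing an ordinary ketone. It concluded that the reduction side should outweigh the oxidation side.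

For the numbers that follow, unless something else is named, an energy here is an electronic energy at ωB97M-V/def2-TZVP on geometries from B3LYP-D3(BJ)/def2-SVP in the gas phase, and a barrier is counted from the separated molecules. The calculation finds a 23.5 kcal/mol barrier in electronic energy above the separated molecules at ωB97M-V/def2-TZVP//B3LYP-D3(BJ)/def2-SVP in the gas phase. The blind forecast of 33.0 kcal/mol for the barrier in electronic energy above the separated molecules at ωB97M-V/def2-TZVP//B3LYP-D3(BJ)/def2-SVP in the gas phase came out 9.5 kcal/mol too high.

The same saddle point carries other figures, one for each kind of energy. Next along the ladder stands a 20.9 kcal/mol barrier in electronic energy with zero-point energy above the separated molecules at ωB97M-V/def2-TZVP//B3LYP-D3(BJ)/def2-SVP in the gas phase. After it comes a 19.8 kcal/mol barrier in enthalpy above the separated molecules at ωB97M-V/def2-TZVP//B3LYP-D3(BJ)/def2-SVP in the gas phase. The ladder continues with a 32.9 kcal/mol barrier in free energy (harmonic, 1 atm) above the separated molecules at ωB97M-V/def2-TZVP//B3LYP-D3(BJ)/def2-SVP in the gas phase. The treatment of the low modes gives a 33.3 kcal/mol barrier in free energy (low modes after Grimme, 1 atm) above the separated molecules at ωB97M-V/def2-TZVP//B3LYP-D3(BJ)/def2-SVP in the gas phase. For a free energy of dissolved molecules, the standard state is the reference concentration of each species, unit molarity. On that footing the calculation arrives at a 31.0 kcal/mol barrier in free energy (harmonic, 1 M) above the separated molecules at ωB97M-V/def2-TZVP//B3LYP-D3(BJ)/def2-SVP in the gas phase. With the low modes treated after Grimme, the figure is a 31.4 kcal/mol barrier in free energy (low modes after Grimme, 1 M) above the separated molecules at ωB97M-V/def2-TZVP//B3LYP-D3(BJ)/def2-SVP in the gas phase.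

The count may also begin at the complex that the two molecules form, the minimum at the reactant end of the path. From that minimum the climb comes out as a 26.6 kcal/mol barrier in electronic energy above the complex of the two partners at ωB97M-V/def2-TZVP//B3LYP-D3(BJ)/def2-SVP in the gas phase. The same starting point yields a 25.2 kcal/mol barrier in free energy (harmonic, 1 M) above the complex of the two partners at ωB97M-V/def2-TZVP//B3LYP-D3(BJ)/def2-SVP in the gas phase. As for the distance between the two zeros, counted from the complex of the two partners the barrier in electronic energy at B3LYP-D3(BJ)/def2-SVP in the gas phase is 7.0 kcal/mol higher than counted from the separated molecules. One caution: in a basis of this size each partner borrows the other's basis functions once the two are close, which lowers the complex and the transition state by a few kcal/mol against the separated molecules (basis-set superposition).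

Turning to where the step leads, the blind forecast of -12.0 kcal/mol for the reaction energy in electronic energy between the separate, relaxed molecules of the two sides at ωB97M-V/def2-TZVP//B3LYP-D3(BJ)/def2-SVP in the gas phase came out 4.7 kcal/mol too low. The molecules show a reaction energy of -7.3 kcal/mol in electronic energy between the separate, relaxed molecules of the two sides at ωB97M-V/def2-TZVP//B3LYP-D3(BJ)/def2-SVP in the gas phase. The path shows a reaction energy of -12.3 kcal/mol in electronic energy between the minima at the two ends of the path at ωB97M-V/def2-TZVP//B3LYP-D3(BJ)/def2-SVP in the gas phase. The geometry calculation shows a reaction energy of -11.9 kcal/mol in electronic energy between the minima at the two ends of the path at B3LYP-D3(BJ)/def2-SVP in the gas phase.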